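How high is the barrier to the one new carbon-carbon bond in this step?

The reaction as drawn is `[C:2]1(C(=O)OC[C@@H]1CCOC(=O)Nc1cc(C(F)(F)F)cc(C(F)(F)F)c1)=[CH2:1].[C:5](F)(F)F>>O=C(OCC[C@@H]1[C:2]([CH2:1][C:5](F)(F)F)C(=O)OC1)Nc1cc(C(F)(F)F)cc(C(F)(F)F)c1`.

The step is an addition of a carbon radical to the unsubstituted end of an alkene that bears a carbonyl group.

A reading of the structures comes ahead of any energy. The substrate holds a five-membered ring with one ring oxygen and one carbonyl group. C2 is a member of that ring, bonded to the carbonyl carbon and to a ring carbon that bears the side chain. That chain ends in a benzene ring carrying two trifluoromethyl groups. C1 is the methylene carbon, with two hydrogens, and it is doubly bonded to C2. C5, the carbon of the trifluoromethyl radical, carries three fluorines. Between the two sides of the drawing, C1-C5 forms, C1-C2 turns into a single bond, and no bond breaks. On the right, C2 is the radical centre.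

Two questions about geometry stand open. How close are C1 and C5 at the saddle, and how much has the double bond stretched there? In the reactant, the substrate has C1-C2 measuring 1.32 Å at the path's reactant end. The saddle point has a C1-C5 length of 2.50 Å in the transition state, alongside C1-C2 measuring 1.33 Å at the transition state. The product has C1-C5 measuring 1.51 Å at the product end, alongside C1-C2 measuring 1.48 Å at the end of the path.

Now the energies. Gas-phase electronic energy is meant, measured from the complex of the two partners.

Both energies and geometries stem from a neural network potential, OrbMol v2.

For the addition of the radical to C1, the computation finds a barrier of 1.8 kcal/mol. The barrier counts from a single conformer and arrangement of the partners, and a lower one is not ruled out.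

Where does the step finish on the energy scale? The two sides differ by a -42.8 kcal/mol reaction energy, from one end of the path to the other. The potential was fitted to ωB97M-V in def2-TZVPD.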